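Two bonds have to change in `S1[C@](C#N)(SC[C@@H]([N:1](CC)CC)C1)c1ccc(Cl)cc1.[CH3:8][Br:3]>>c1cc(Cl)ccc1[C@]1(C#N)SC[C@H]([N+:1](CC)([CH3:8])CC)CS1.[Br-:3]`: N1-C8 forms and C8-Br3 breaks. The change drawn is a displacement of halide from an alkyl halide by a tertiary amine. Read off the drawing, N1 carries two ethyl groups and a ring carbon, and C8 is the methyl carbon of the bromomethane. The ring of the substrate has six atoms, two of them sulfur, and the carbon between those two sulfur atoms bears the cyano group and a chlorophenyl ring. In the product N1 has four carbon neighbours and a positive charge, and Br3 stands alone as bromide.

A chemist asks for one figure here, and one saddle point offers several. What is the barrier? Which kind of energy is quoted, and from where is it counted? To put a figure on it, numbers mean gas-phase electronic energy, measured from the separate molecules, if nothing else is said. The origin of both geometries and energies is a neural network potential named OrbMol v2. For this step the computation shows a 27.8 kcal/mol barrier, in electronic energy, above the separate molecules. The barrier is that of a single starting conformer.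

Next, the kind of energy: bare electronic energy gives way to free energy, with the low modes treated after Grimme. That treatment counts each vibration as something between a plain oscillator and a free rotor, and the softer the vibration, the closer to the rotor. In free energy (298 K and 1 atm, low modes after Grimme), the barrier counted from the separate molecules stands 14.3 kcal/mol higher than in electronic energy. That leaves the step with a 42.1 kcal/mol barrier, in free energy, above the isolated molecules.

Then the zero. From where is the barrier counted? Two zeros are on offer: the substrate and the bromomethane apart, or the two partners held together as one unit. The electronic barrier is 2.6 kcal/mol higher from the complex of the two partners than from the separate molecules. Quoted that way, the step carries a 30.4 kcal/mol barrier, in electronic energy, above the complex of both partners. The free-energy figure quoted alongside it is a 34.2 kcal/mol barrier, in free energy, above the complex of the two partners. The potential approximates ωB97M-V/def2-TZVPD.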